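`COC(=O)C[C:8]#[N+:4][S-:9].c1coc([C:5]#[CH:6])n1`

Two new bonds form, C8-C6 and S9-C5, and both of them join the two starting molecules. In the same step C8-N4 and C6-C5, each a triple bond as drawn, end up as bonds of a new ring. No bond is broken outright, and every atom of the two starting molecules is still there in the product.

The first partner, `COC(=O)C[C:8]#[N+:4][S-:9]`, is a short chain. It starts with a methyl ester group, continues through a methylene carbon and reaches C8, which is triple-bonded to N4. N4 carries a formal plus charge and holds S9, which carries a formal minus charge and has no other neighbour. The one group on this reacting end is the methylene carbon on C8, with the ester group one atom further out.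

The second partner, `[CH:6]#[C:5]c1ncco1`, is an oxazole ring of five atoms, among them one oxygen and one nitrogen. An ethynyl group sits on the ring carbon between those two atoms. C5 is the ethynyl carbon bonded to the ring, and C6 is the terminal carbon, which bears one hydrogen.

The product, `COC(=O)C[c:8]1[cH:6][c:5](-c2ncco2)[s:9][n:4]1`, is an isothiazole, a ring of five atoms: one sulfur, one nitrogen and three carbons. Going round it, S9 is bonded to N4, N4 to C8, C8 to C6, C6 to C5, and C5 back to S9. The methylene carbon with its methyl ester group stays on C8, next to N4. The oxazole ring stays on C5, next to S9. C6 keeps its hydrogen and stands between C8 and C5.

For this reaction's class there is a card, counted over 41 reactions that we computed ourselves; as drawn, each is a 1,3-dipolar cycloaddition of a nitrile sulfide to an alkyne, and each has a path that joins its two ends; all of them are computed here along the path that bonds the substituted carbon of the alkyne to the sulfur end of the dipole, and pair a nitrile sulfide with a terminal alkyne. At ωB97M-V/def2-TZVP//B3LYP-D3(BJ)/def2-SVP in the gas phase, all energies are electronic; a barrier counts from the separated molecules. From 5.6 kcal/mol to 11.5 kcal/mol run the middle eight tenths of the card's barriers; the median of all is 8.4 kcal/mol. Tried on its own members, each left out in turn, the median of the others misses the calculated barrier by 1.9 kcal/mol on the mean; 44% of these estimates lie within two kcal/mol. For this reaction the estimate, the median of the other members, is 8.5 kcal/mol. Its calculated barrier is 8.3 kcal/mol. This barrier lies inside the span in which eight of ten of the card's barriers lie. At 0.2 kcal/mol too high, the estimate's miss is smaller than the card's mean error of 1.9 kcal/mol. At the saddle point, C8-C6: between 2.16 Å and 2.36 Å in eight of ten of the card's reactions, 2.24 Å by the card's estimate, 2.40 Å in the calculation; S9-C5: between 2.71 Å and 3.32 Å in eight of ten of the card's reactions, 2.85 Å by the card's estimate, 2.68 Å in the calculation. As judged by how far its bonds have changed, the saddle point is early.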